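Look first at what sits around the ring of `C[C@H:5]1[CH:7]=[C:8](c2ncco2)[CH2:4][C:6]1=[O:3]`. It is a five-membered ring of carbons. C6 carries the carbonyl oxygen O3, and on either side of C6 stand C5 and C4. C5 bears a methyl group and one hydrogen, while C4 is a plain methylene. Across the ring from C6 lies the double bond C7-C8. C7 carries only a hydrogen, and C8 carries an oxazole ring, joined through the carbon that stands between that ring's nitrogen and oxygen. So the two neighbours of C6 differ: one has a methyl group and the other has none.

Now the step itself, with the reacting atoms labelled: `C[C@H:5]1[CH:7]=[C:8](c2ncco2)[CH2:4][C:6]1=[O:3]>>C/[CH:5]=[CH:7]\[C:8](c1ncco1)=[CH2:4].[C-:6]#[O+:3]`. As drawn, from left to right, this step is a cheletropic loss of carbon monoxide from a cyclic ketone to a diene.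

Read the changes off the two sides. C5-C6 breaks and C4-C6 breaks, so C6 stays bound to O3 alone and leaves with it as carbon monoxide. C5-C7 rises to a double bond, C8-C4 rises to a double bond, and C7-C8 drops to a single bond. The four remaining ring atoms C4, C8, C7 and C5 make up the chain of the diene, which keeps the methyl group on C5 and the oxazole ring on C8.

What would you expect from this picture alone, with no calculation at hand? The forecaster expected one concerted event through a single transition state, with no intermediate on the way. That path would then run in one stage. The forecaster argued that concerted need not mean symmetric. It reasoned that C5 is a secondary carbon with a methyl group, so C5-C6 should be weaker than C4-C6. It argued that density released at C5 could spread through C7 onto C8 and into the oxazole ring. Lengthening C4-C6 would push density onto C7, a carbon that would have no such group to help. C5-C6 was therefore expected to change before C4-C6 along the path.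

How high should the climb be? The forecaster reasoned that a strong carbon-carbon framework must give way before the diene and the carbon-oxygen triple bond are complete. It expected the methyl and oxazole groups to take something off that cost, though the cost should stay large. The forecaster expected stretched but unsevered bonds at the transition state, and it judged that state to be central between reactant and product.

Now follow the atoms along the path. For what comes, unless something else is named, an energy here is an electronic energy at B3LYP-D3(BJ)/def2-SVP in the gas phase, and a barrier is counted from the minimum at the reactant end of the path. The bond orders are of Wiberg's kind, in the IAO basis and the charges are IAO charges. Keep your eye on the two bonds to C6 while the energy climbs. 25% into the stretch of the path in which the bonds change, the electronic energy at B3LYP-D3(BJ)/def2-SVP in the gas phase stands at 39.2 kcal/mol above the minimum at the reactant end of the path; C5-C6 is 1.88 Å long (bond order 0.72), C4-C6 is 1.80 Å long (0.78).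

Where does the top of the climb lie? The transition state lies at 55% of the stretch of the path in which the bonds change. On its place between the two ends, the blind forecast that the transition state would be central does not hold: judged by how far the bond changes have come, the transition state is late.

How high is that top? The climb comes out as a 56.6 kcal/mol barrier in electronic energy above the minimum at the reactant end of the path at B3LYP-D3(BJ)/def2-SVP in the gas phase. Beside it stands a 59.7 kcal/mol barrier in electronic energy above the minimum at the reactant end of the path at ωB97M-V/def2-TZVP//B3LYP-D3(BJ)/def2-SVP in the gas phase. As for the height, the blind forecast of 46.0 kcal/mol for the barrier in electronic energy above the minimum at the reactant end of the path at B3LYP-D3(BJ)/def2-SVP in the gas phase lies 10.6 kcal/mol under the calculated value.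

Do the two bonds at C6 change in one go or one after the other? C5-C6 is half changed at 46% of the stretch of the path in which the bonds change, and C4-C6 is half changed at 49% of that stretch. At the transition state, C5-C6 and C4-C6 are about equally far along. The blind forecast that C5-C6 would change before C4-C6 along the path stays open: the calculation does not settle it.

And the shape of the path as a whole? The forecast that the path would run in one stage holds: the path runs in one stage.

Go on past the top and look at the same two bonds again, and at the energy that remains. 74% into the stretch of the path in which the bonds change, the electronic energy at B3LYP-D3(BJ)/def2-SVP in the gas phase stands at 51.7 kcal/mol above the minimum at the reactant end of the path; C5-C6 is 2.39 Å long (bond order 0.15), C4-C6 is 2.35 Å long (0.18). At 74% of that stretch the path is not yet at its end: the energy there lies 21.2 kcal/mol above the minimum at the product end of the path. The calculation finds a 30.5 kcal/mol reaction energy in electronic energy between the minima at the two ends of the path at B3LYP-D3(BJ)/def2-SVP in the gas phase.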